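In `[CH:5]#[N+:9][S-:1].c1coc([CH:6]=[O:4])n1>>c1coc([C@H:6]2[CH:5]=[N:9][S:1][O:4]2)n1`, the three-atom partner has C5 at one end, carrying one hydrogen and triply bonded to N9, which bears the formal positive charge, while S1 at the other end bears the formal negative charge. The other partner is an aldehyde: C6 carries one hydrogen, is double-bonded to O4, and is attached to an oxazole ring at the ring carbon that stands between the ring oxygen and the ring nitrogen. The step drawn here, read from left to right, is a 1,3-dipolar cycloaddition of a nitrile sulfide to a carbonyl group. This way round is one of two ways in which these two partners could add; calculation alone does not settle which way such partners take in an experiment. Two bonds form: C5-C6 joins the two carbons, and S1-O4 joins the sulfur to the aldehyde oxygen. C6-O4 drops to a single bond. C5-N9 is drawn triple on the left and double on the right. The product is a five-membered ring of C5, N9, S1, O4 and C6, and it carries no formal charges. C6 is drawn there as a stereocentre, bonded to C5, O4, its hydrogen and the oxazole ring. Every barrier is taken from the separated molecules; no structure was relaxed in a solvent model: each such model acts on the gas-phase geometries as they are; all barriers rest on electronic energies from B3LYP-D3(BJ)/def2-SVP. In the gas phase this step's barrier is 11.4 kcal/mol; in a conductor-like polarizable continuum model of toluene it is 13.2 kcal/mol: a change of +1.8 kcal/mol. Among the steps counted for the class, 52 in all, this change of medium moves the barrier by +1.9 kcal/mol in the median; +1.2 kcal/mol to +2.7 kcal/mol covers eight of ten steps; this step, itself not counted, lies within that span; the remark given above for this step is of the kind for which most steps were kept out of such counts. Should a further step of the class come up, the barrier in the conductor-like model of toluene is estimated as the one in the gas phase plus 1.9 kcal/mol, the margin being 0.8 kcal/mol (so far does the span reach from its median); such a margin leaves the continuum model's own error aside. On the present step 11.4 kcal/mol plus 1.9 kcal/mol comes out at 13.3 kcal/mol, and the calculation in the conductor-like model of toluene has 13.2 kcal/mol; the gap, 0.1 kcal/mol, lies inside the margin; with nothing added the gap would be 1.8 kcal/mol.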